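We start at the reactant end of the path, with every bond as drawn on the board: `CC(=O)/[CH:3]=[N+:8](/C)[O-:4].FC(F)(F)C(F)(F)[CH:1]=[CH2:9]>>CC(=O)[C@H:3]1[N:8](C)[O:4][CH2:9][C@H:1]1C(F)(F)C(F)(F)F`. As drawn, from left to right, this step is a 1,3-dipolar cycloaddition of a nitrone to an alkene. Let us read the left-hand partner atom by atom. C3 carries a hydrogen and a carbonyl group and stands double-bonded to N8. N8 carries a methyl group and the formal positive charge, and O4, bonded to N8, carries the formal negative charge. In the right-hand partner, C1 carries the pentafluoroethyl group and C9 is the methylene end of the alkene.

Now we compare the two sides of the arrow. C3-C1 is a new bond and O4-C9 is a new bond, so two bonds form. C3-N8 drops to a single bond, and C1-C9 drops to a single bond. The drawn product holds a ring of five atoms: C3, N8, O4, C9 and C1. The carbonyl group, the methyl group on N8 and the pentafluoroethyl group stay attached where they started. The path we follow runs through the exo transition state, s-trans at the carbonyl group on C3.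

Three things are open, and we will ask each one where the path reaches it: the place of the transition state, its height, and the progress of the new bonds there. Two conventions go on the board. By bond order is meant the Wiberg bond order in the IAO basis. Unless something else is named, an energy here is an electronic energy at B3LYP-D3(BJ)/def2-SVP in the gas phase, and a barrier is counted from the complex of the two partners.

We put our finger on C3 and C1, and on O4 and C9. In the calculation, at 24% of the stretch of the path in which the bonds change the electronic energy at B3LYP-D3(BJ)/def2-SVP in the gas phase is 9.3 kcal/mol above the complex of the two partners, with C3-C1 at 2.64 Å (bond order 0.09), O4-C9 at 2.36 Å (0.12). In the drawn partners, N8 links C3 and O4, while C1 and C9 are the two alkene carbons.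

With C3-C1 and O4-C9 as the bonds to watch, where does the transition state lie? By the calculation, the transition state comes at 56% of the stretch of the path in which the bonds change. How high is the barrier to joining C3 to C1 and O4 to C9? The calculation gives a barrier in electronic energy above the complex of the two partners at B3LYP-D3(BJ)/def2-SVP in the gas phase that comes to 15.8 kcal/mol. Beside it stands a barrier in electronic energy above the complex of the two partners at ωB97M-V/def2-TZVP//B3LYP-D3(BJ)/def2-SVP in the gas phase that comes to 18.4 kcal/mol. How far have C3-C1 and O4-C9 come at the transition state? The two forming bonds have made 41% of their change in bond order at the transition state, on average: by that measure (under 40% early, over 60% late) it is central; where it lies on the way, in per cent of the stretch, is another measure. Along the path the bonds change in one stage.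

Now we go over the top and look again at C3-C1 and O4-C9. On the computed path, at 98% of the stretch of the path in which the bonds change the electronic energy at B3LYP-D3(BJ)/def2-SVP in the gas phase is 9.1 kcal/mol below the complex of the two partners, with C3-C1 at 1.73 Å (bond order 0.87), O4-C9 at 1.51 Å (0.90). The point at 98% of that stretch is not the path's end: its energy stands 8.9 kcal/mol above the minimum at the product end of the path. The step comes out with a reaction energy of -18.0 kcal/mol in electronic energy between the minima at the two ends of the path at B3LYP-D3(BJ)/def2-SVP in the gas phase.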